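Which groups sit on the reacting atoms? In `Cl[C:6]#[N+:7][N-:2]c1ccccc1.C1COC([C:9]#[CH:8])O1>>Cl[c:6]1[n:7][n:2](-c2ccccc2)[c:9](C2OCCO2)[cH:8]1` a chlorine is bonded to C6, a phenyl ring to N2, a dioxolane ring to C9 and a hydrogen to C8. N7 stands between C6 and N2, and it carries no group of its own. The step drawn here, read from left to right, is a 1,3-dipolar cycloaddition of a nitrile imine to an alkyne. C6-C8 and N2-C9 are the bonds that must form, and through them the product's ring closes. That ring holds five atoms: C6, N7, N2, C9 and C8.

What has to be known before any number arrives? The forecaster reasoned that the nitrile imine was a reactive dipole of high energy. It reasoned that the chlorine on C6 would sharpen the electrophilic character of that carbon, and that bond formation to C8 would be favoured. It argued that the acetal next to the phenyl on N2 should raise the barrier a little. The alkyne was thought to be a slightly poorer partner than a comparable alkene. And the energy of the whole step? The forecaster reasoned that an aromatic ring would form from an unstable dipole, and that this should make the step strongly exothermic.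

How high is the barrier, then? First, the terms of the count: unless something else is named, an energy here is an electronic energy at ωB97M-V/def2-TZVP on geometries from B3LYP-D3(BJ)/def2-SVP in the gas phase and a barrier is counted from the complex of the two partners. The step has an 8.7 kcal/mol barrier above the complex of the two partners, in electronic energy at ωB97M-V/def2-TZVP//B3LYP-D3(BJ)/def2-SVP in the gas phase. The blind forecast of 15.0 kcal/mol for the barrier in electronic energy above the complex of the two partners at ωB97M-V/def2-TZVP//B3LYP-D3(BJ)/def2-SVP in the gas phase lies 6.3 kcal/mol over the calculated value.

Can one kind of energy stand for all the others? With the vibrational ground state included, the step has an 8.8 kcal/mol barrier above the complex of the two partners, in electronic energy with zero-point energy at ωB97M-V/def2-TZVP//B3LYP-D3(BJ)/def2-SVP in the gas phase. The enthalpy of activation is the heat that must be taken up at constant pressure to carry the complex to the saddle point. The climb in this kind comes out as a 7.9 kcal/mol barrier above the complex of the two partners, in enthalpy at ωB97M-V/def2-TZVP//B3LYP-D3(BJ)/def2-SVP in the gas phase. What of free energy, with every mode treated as harmonic? That treatment yields an 11.1 kcal/mol barrier above the complex of the two partners, in free energy (harmonic, 1 atm) at ωB97M-V/def2-TZVP//B3LYP-D3(BJ)/def2-SVP in the gas phase. And if the low modes are handled after Grimme? Then the count yields a 9.9 kcal/mol barrier above the complex of the two partners, in free energy (low modes after Grimme, 1 atm) at ωB97M-V/def2-TZVP//B3LYP-D3(BJ)/def2-SVP in the gas phase. Does the standard state move these? At the other standard state stand an 11.1 kcal/mol barrier above the complex of the two partners, in free energy (harmonic, 1 M) at ωB97M-V/def2-TZVP//B3LYP-D3(BJ)/def2-SVP in the gas phase and a 9.9 kcal/mol barrier above the complex of the two partners, in free energy (low modes after Grimme, 1 M) at ωB97M-V/def2-TZVP//B3LYP-D3(BJ)/def2-SVP in the gas phase.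

Is the number tied to one method? On the geometries optimised at B3LYP-D3(BJ)/def2-SVP, the saddle point's and those of the minima on both sides, the barrier in electronic energy above the complex of the two partners in the gas phase comes to 5.5 kcal/mol at B3LYP-D3(BJ)/def2-SVP, 5.0 kcal/mol at B3LYP/6-31G(d), 6.9 kcal/mol at B3LYP-D3(BJ)/def2-TZVP, 8.3 kcal/mol at ωB97X-D/def2-SVP and 8.7 kcal/mol at ωB97M-V/def2-TZVP. How far does each change of method carry the barrier? In electronic energy in the gas phase, the change from B3LYP-D3(BJ)/def2-SVP to B3LYP/6-31G(d)//B3LYP-D3(BJ)/def2-SVP moves the barrier, counted from the complex of the two partners, by 0.5 kcal/mol: the two values count as about the same. In electronic energy in the gas phase, the change from B3LYP-D3(BJ)/def2-SVP to B3LYP-D3(BJ)/def2-TZVP//B3LYP-D3(BJ)/def2-SVP raises the barrier, counted from the complex of the two partners, by 1.4 kcal/mol. In electronic energy in the gas phase, the change from B3LYP-D3(BJ)/def2-SVP to ωB97X-D/def2-SVP//B3LYP-D3(BJ)/def2-SVP raises the barrier, counted from the complex of the two partners, by 2.8 kcal/mol.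

Last comes the medium: what does a continuum around the molecules do? At B3LYP-D3(BJ)/def2-SVP, in electronic energy, a conductor-like polarizable continuum model of acetonitrile in place of the gas phase moves the barrier, counted from the complex of the two partners, by 0.3 kcal/mol: the two values count as about the same, and at B3LYP-D3(BJ)/def2-SVP, in electronic energy, the SMD (solvation model based on density) continuum model of acetonitrile in place of the gas phase moves the barrier, counted from the complex of the two partners, by 0.1 kcal/mol: the two values count as about the same. With the other solvent, at B3LYP-D3(BJ)/def2-SVP, in electronic energy, a conductor-like polarizable continuum model of toluene in place of the gas phase moves the barrier, counted from the complex of the two partners, by 0.2 kcal/mol: the two values count as about the same, and at B3LYP-D3(BJ)/def2-SVP, in electronic energy, the SMD (solvation model based on density) continuum model of toluene in place of the gas phase moves the barrier, counted from the complex of the two partners, by 0.5 kcal/mol: the two values count as about the same.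

Where does the step lead? The same path shows a reaction energy of -109.9 kcal/mol between the minima at the two ends of the path, in electronic energy at B3LYP-D3(BJ)/def2-SVP in the gas phase. The calculation finds a reaction energy of -113.8 kcal/mol between the minima at the two ends of the path, in electronic energy at ωB97M-V/def2-TZVP//B3LYP-D3(BJ)/def2-SVP in the gas phase. The blind forecast of -66.0 kcal/mol for the reaction energy in electronic energy between the minima at the two ends of the path at ωB97M-V/def2-TZVP//B3LYP-D3(BJ)/def2-SVP in the gas phase lies 47.8 kcal/mol over the calculated value.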